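The case under discussion is `n1c(nc(N)n[c:7]1[Cl:4])N(C)C1(C#N)CCCCC1.C[NH:9]C>>c1(n[c:7]([NH+:9](C)C)nc(n1)N)N(C1(CCCCC1)C#N)C.[Cl-:4]`. On the left, C7 bears Cl4 and has a ring nitrogen on each side. The ring of the substrate has six atoms, carbon and nitrogen in turn. Its two other carbons carry an amino group and a tertiary amine nitrogen, and that nitrogen holds a methyl group and a cyclohexane ring carbon which also bears the cyano group. In the dimethylamine, N9 carries two methyl groups and one hydrogen. On the right, C7-N9 is a new bond, C7-Cl4 is lost, N9 keeps its hydrogen and carries a formal positive charge, and the chlorine stands apart as chloride. As drawn, the step is an attack by a neutral amine on a chlorine-bearing heteroaryl carbon.

How high is the barrier of this step? To which kind of energy does a given figure belong, and from which zero is it counted? How many figures can one saddle point carry?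

Throughout this discussion, values are gas-phase electronic energy, measured from the separated molecules, unless noted. Both geometries and energies rest on OrbMol v2, a neural network potential. On that convention the step shows a barrier that comes to 6.1 kcal/mol above the isolated molecules, in electronic energy. The barrier comes from one starting conformer.

What does a change in the kind of energy do to this figure? The treatment of low modes after Grimme gives each vibration an entropy between that of a harmonic oscillator and that of a free rotor, closer to the rotor the softer the vibration, while zero-point energy and enthalpy remain harmonic. On the scale of free energy (low modes treated after Grimme, 1 atm and 298 K), the barrier from the separated molecules is 15.4 kcal/mol above its value in electronic energy. The same saddle point then carries a barrier that comes to 21.5 kcal/mol above the isolated molecules, in free energy.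

A step with two reactants also offers two zeros: the molecules apart, or the pair that they form. How far apart do these lie? The electronic barrier is 8.3 kcal/mol higher from the complex of the two partners than from the isolated molecules. The step accordingly shows a barrier that comes to 14.4 kcal/mol above the partners' complex, in electronic energy. Its free-energy counterpart is a barrier that comes to 17.1 kcal/mol above the partners' complex, in free energy.

The reaction has a 1.6 kcal/mol reaction energy between the path's two minima, the products staying together as an ion pair (from the complex, not from the isolated molecules), in electronic energy. The potential was fitted to ωB97M-V with def2-TZVPD. A shift fitted to DFT on related steps lowered the energy of the saddle point by three tenths of a kcal/mol.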